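`C/[N:6]=[C:1](\c1ccc(C(F)F)cc1)[N:7]=[N+:5]=[N-:9]`

One bond has to be made, N6-N9, which joins the end of the azide group to the nitrogen that carries the methyl group, and as drawn none is broken outright; in the same step C1-N7 gains double-bond character, N6-C1 drops to a single bond and N5-N9 goes down in order. The whole change happens inside one molecule. The reactant is `C/N=C(/N=[N+]=[N-])c1ccc(C(F)F)cc1`, and with its reacting atoms labelled it reads `C/[N:6]=[C:1](\c1ccc(C(F)F)cc1)[N:7]=[N+:5]=[N-:9]`. Along its backbone, a methyl group sits on N6, N6 is double-bonded to C1, and C1 is single-bonded to N7. The azide group is the stretch N7, N5 and N9: N7 is double-bonded to N5, and N5 is double-bonded to N9. As drawn, N5 carries a formal positive charge and N9 a formal negative charge. C1 has three neighbours: N6, N7 and a benzene ring. That ring carries a difluoromethyl group, a carbon with one hydrogen and two fluorines, in the para position relative to C1.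

The product is `Cn1nnnc1-c1ccc(C(F)F)cc1`, labelled `C[n:6]1[c:1](-c2ccc(C(F)F)cc2)[n:7][n:5][n:9]1`. It is a tetrazole, drawn with no formal charges. Its ring has five members, one carbon and four nitrogens. Going round the ring, the atoms run N6, C1, N7, N5, N9 and back to N6. The methyl group stays on N6, which is now a ring atom. The benzene ring stays on C1, the one ring carbon, which stands between N6 and N7. N7, N5 and N9 carry no substituent. The difluoromethyl group stands para on the benzene ring in the product, as in the reactant.

This reaction's class has a card, which rests on 32 reactions of our own computing; each is, as drawn, an azide-tetrazole ring closure, and has a path that joins its two ends; all of them start from an N-methylbenzimidoyl azide with a group in the para position. Energies are electronic energies at ωB97M-V/def2-TZVP//B3LYP-D3(BJ)/def2-SVP in the gas phase; a barrier counts from the minimum at the reactant end of the path. On the card the middle eight tenths of the barriers run from 13.7 kcal/mol to 13.9 kcal/mol, around a median of 13.8 kcal/mol. How far such an estimate carries, the members show: left out in turn and given the median of the others, they are missed by 0.1 kcal/mol on the mean; for 100% of them the estimate lies within two kcal/mol. Made without this reaction, the estimate is 13.8 kcal/mol. Its calculated barrier is 13.8 kcal/mol. This barrier lies at the lower edge of the span in which eight of ten of the card's barriers lie. The estimate came out exactly right, to the tenth; the card's mean error is 0.1 kcal/mol. At the saddle point, N6-N9 measures 2.19 Å to 2.20 Å in eight of ten of the card's reactions, 2.20 Å by the card's estimate and 2.19 Å in the calculation. As judged by how far its bonds have changed, the saddle point is early.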